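`COc1ccc(/[C:5](=[N:7]\C)[N:3]=[N+:9]=[N-:4])cc1`

N7-N4 is the one bond that has to be made here, and as drawn no bond has to be broken outright. N7 is the imine nitrogen and N4 the terminal nitrogen of the azide group. In the same step C5-N3 rises to a double bond, and N7-C5 and N3-N9 each drop to a single bond. The whole change, as drawn, is `COc1ccc(/[C:5](=[N:7]\C)[N:3]=[N+:9]=[N-:4])cc1>>COc1ccc(-[c:5]2[n:7](C)[n:4][n:9][n:3]2)cc1`.

The reactant is a single molecule, `C/N=C(/N=[N+]=[N-])c1ccc(OC)cc1`, and everything happens inside it. With labels it is `COc1ccc(/[C:5](=[N:7]\C)[N:3]=[N+:9]=[N-:4])cc1`. Its centre is C5, a carbon with three neighbours: N7 through a double bond, N3 through a single bond, and a carbon of a benzene ring. N7 carries a methyl group. N3 is the inner end of the azide chain, which runs N3, N9, N4, with the formal positive charge on N9 and the formal negative charge on N4. The benzene ring has a methoxy group para to C5. So the two reacting nitrogens, N7 and N4, belong to different arms on the same carbon.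

The product is `COc1ccc(-c2nnnn2C)cc1`, or with labels `COc1ccc(-[c:5]2[n:7](C)[n:4][n:9][n:3]2)cc1`. It contains a new five-membered ring of four nitrogens and one carbon. Going round it, the atoms are C5, N3, N9, N4, N7 and back to C5. All three azide nitrogens are ring atoms now, and the formal charges are gone from the drawing. The methyl group stays on N7, which is a ring nitrogen next to C5. The methoxyphenyl group stays on C5, with its methoxy group still para. N3, N9 and N4 carry no substituent. Nothing leaves and nothing joins, so the product is an isomer of the reactant.

As drawn, this reaction is an azide-tetrazole ring closure; a card of that class is counted over 34 such reactions that we have computed ourselves, each with a path that joins its two ends; all of them start from an N-methylimidoyl azide. The level is ωB97M-V/def2-TZVP//B3LYP-D3(BJ)/def2-SVP in the gas phase, the energies are electronic, and a barrier counts from the minimum at the reactant end of the path. The card's median barrier is 13.8 kcal/mol, and eight of ten of its barriers lie between 13.6 kcal/mol and 14.0 kcal/mol. The card's test on itself: each member is left out in turn and given the median of the others; the mean absolute error is 0.2 kcal/mol, and 100% of the estimates lie within two kcal/mol. For this reaction the estimate, the median of the other members, is 13.8 kcal/mol. Computed for this reaction itself, the barrier is 13.7 kcal/mol. Among the card's barriers this one lies at the lower edge of the span that holds eight of ten. The estimate is 0.1 kcal/mol too high; this miss is about as large as the card's mean error, 0.2 kcal/mol. At the saddle point, N7-N4: between 2.18 Å and 2.20 Å in eight of ten of the card's reactions, 2.19 Å by the card's estimate, 2.20 Å in the calculation. By how far its bonds have changed, this is an early transition state.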